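`COC[C:4](=[O:5])[N-:9][N+:3]#[C:6]c1ccccc1`

Which of the bonds C6-O5, C6-N3, C4-O5 and N9-C4 are made, which are broken, and how high is the barrier in `COC[C:4](=[O:5])[N-:9][N+:3]#[C:6]c1ccccc1>>COC[c:4]1[o:5][c:6](-c2ccccc2)[n:3][n:9]1`? As drawn, from left to right, this step is a ring closure of an N-acyl nitrile imine to a 1,3,4-oxadiazole.

One bond forms: C6-O5, the new bond between the carbonyl oxygen and the carbon at the other end of the chain. No bond breaks. The other three bonds change order. C6-N3 is drawn as a triple bond in the reactant and drops to a double bond. C4-O5 is the carbonyl double bond and drops to a single bond. N9-C4 is a single bond in the reactant and rises to a double bond.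

The reactant `COC[C:4](=[O:5])[N-:9][N+:3]#[C:6]c1ccccc1` holds an open chain of five atoms: O5, C4, N9, N3, C6. C4 carries O5 and the methoxymethyl group, and no bond of that group changes as drawn. N9 bears the formal negative charge and has two neighbours, C4 and N3. N3 bears the formal positive charge and has two neighbours, N9 and C6. C6 carries the phenyl group and has N3 as its other neighbour. The two charges sit on adjacent atoms, so the reactant is neutral overall. O5 and C6 are the two ends of the chain, so the new bond closes it.

The product `COC[c:4]1[n:9][n:3][c:6](-c2ccccc2)[o:5]1` has a ring of five atoms and no formal charges: O5 now stands between C4 and C6, C4 keeps the methoxymethyl group, C6 keeps the phenyl group, and the two ring nitrogens carry no substituent.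

Counted from the reactant at its lowest located minimum: electronic energies, gas phase, geometries from B3LYP-D3(BJ)/def2-SVP throughout. At M06-2X/def2-TZVP this step's barrier is 8.5 kcal/mol, at ωB97M-V/def2-TZVP 5.1 kcal/mol: a move by -3.4 kcal/mol. Eight of ten of the 97 steps of its class computed alike show a move between -3.4 kcal/mol and -3.1 kcal/mol, with a median of -3.2 kcal/mol: this step lies at the lower edge of that span. In eight of ten or more of these steps the class's median, added to the barrier at M06-2X/def2-TZVP, gave the barrier at ωB97M-V/def2-TZVP to within 0.2 kcal/mol: on a next step of the class computed alike allow for that much. On this step itself 8.5 kcal/mol with the median added gives 5.3 kcal/mol, 0.2 kcal/mol from the 5.1 kcal/mol at ωB97M-V/def2-TZVP: within that allowance; with nothing added the two barriers lie 3.4 kcal/mol apart; this step is one of the 97 steps counted.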